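`N#Cc1cccc([C:5]2=[CH:3][CH2:2][CH2:1]2)c1>>N#Cc1cccc([C:5]([CH:3]=[CH2:2])=[CH2:1])c1`

`FC(F)(F)C(F)(F)[C:5]1=[CH:3][CH2:2][CH2:1]1>>FC(F)(F)C(F)(F)[C:5]([CH:3]=[CH2:2])=[CH2:1]`

The pair shown is made of two reactions of a single class: from left to right as drawn, an electrocyclic ring opening of a cyclobutene each time.

The single change between the two reactions is the group on C5: a 3-cyanophenyl group in the 3-cyanophenyl member, a pentafluoroethyl group in the pentafluoroethyl member. On the left-hand side of each reaction stands a cyclobutene, a ring of four carbon atoms with one double bond. On the right-hand side stands an open chain of the same four carbon atoms with two double bonds. In both members C2-C1 breaks, and the ring is gone with it. C3-C5 drops to a single bond. C2-C3 rises to a double bond, and C5-C1 rises to a double bond, so C1 and C2 are the two methylene ends of the chain. The changed group stands on C5 on both sides, directly on an atom whose bonds change, and C5 is joined to C1, one end of the bond that breaks. In the 3-cyanophenyl member a benzene ring carbon is bound to C5, and the cyano group stands two ring bonds away from that carbon. In the pentafluoroethyl member a difluoromethylene carbon is bound to C5, with the trifluoromethyl group beyond it.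

What is compared throughout is the electronic reaction energy at B3LYP-D3(BJ)/def2-SVP; two reaction energies within 1.0 kcal/mol of each other are too close to call; otherwise the more negative one is named as the lower; structures are not part of the comparison: reactants and products are the gas-phase ones in both media; a reaction energy is, for both members, the difference between the reactant and the product, each at its lowest located minimum, left-hand side subtracted from right-hand side.

Taken in the gas phase, the reaction energy is -5.9 kcal/mol in the 3-cyanophenyl member's case and -8.2 kcal/mol in the pentafluoroethyl member's; the two differ by 2.3 kcal/mol, with the pentafluoroethyl member the lower.

In a conductor-like polarizable continuum model of acetonitrile the 3-cyanophenyl member shows a reaction energy of -6.2 kcal/mol, the pentafluoroethyl member one of -8.6 kcal/mol, so that the pentafluoroethyl member lies 2.4 kcal/mol lower.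

The difference, the pentafluoroethyl member's reaction energy less the 3-cyanophenyl member's, is what a formal exchange would cost or give: the pentafluoroethyl member's reaction forwards together with the 3-cyanophenyl member's backwards.

Between the gas phase and the conductor-like model of acetonitrile the shifts in reaction energy are -0.3 kcal/mol for the 3-cyanophenyl member, -0.4 kcal/mol for the pentafluoroethyl member; with its sign, the difference is -2.3 kcal/mol before and -2.4 kcal/mol after the change, 0.1 kcal/mol apart.

In this class, where 177 pairs of 120 reactions are counted, the median shift of a reaction energy is 0.6 kcal/mol in size, the median change of a difference 0.3 kcal/mol; eight in ten differences change by 0.7 kcal/mol or less; a lower member can be named in the gas phase in 114 pairs: in the conductor-like model of acetonitrile the same member is lower in 107, the other in none, and the call is too close in 7; this pair was itself counted.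

For one more pair from the class, the difference in the gas phase is kept as the estimate in the conductor-like model of acetonitrile, with 0.7 kcal/mol either way covering eight cases out of ten; in 107 of the 114 ranked pairs the lower member stays the same; one reaction energy alone shifts by 0.6 kcal/mol in the median, at least double the 0.3 kcal/mol of a difference; whether the continuum model is right in itself, these counts do not say.

In this pair the difference changes by 0.1 kcal/mol, within the rule's 0.7 kcal/mol; the ranking is the same both times: the pentafluoroethyl member lies lower in the gas phase and in the conductor-like model of acetonitrile.

How often such an estimate holds was counted on some computed cases of the class; for further cases it may hold less often.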